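`C[S@@:7]([CH2:8][C:4](F)=[CH2:1])=[O:2]`

A: One bond to make and one to break: C1-O2 forms and C8-S7 breaks, in `C[S@@:7]([CH2:8][C:4](F)=[CH2:1])=[O:2]>>C[S:7][O:2][CH2:1][C:4](F)=[CH2:8]`.

B: Read the atoms for me. What is joined to what on the left?

A: S7 carries the methyl group, O2 and C8. C8 is joined to C4, C4 bears the fluorine, and C4 is double-bonded to C1, a methylene end.

B: And on the right?

A: S7 keeps its methyl group and is joined to O2 alone. O2 is joined to C1, and the double bond now runs from C4 to C8, the new methylene end.

B: So the drawing asks for more than those two changes.

A: It does. C4-C8 rises to a double bond, C1-C4 drops to a single bond, and S7-O2 drops to a single bond. The fluorine stays on C4 throughout.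

B: What kind of step is this?

A: The step drawn here, read from left to right, is a [2,3]-sigmatropic rearrangement of an allylic sulfoxide or selenoxide (the Mislow-Evans type).

B: And the atoms in play?

A: S7, O2, C1, C4 and C8: at the transition state these reacting atoms form a ring of five atoms.

B: Give me the conventions, then take me along the path.

A: Agreed: energies are given in electronic energy at B3LYP-D3(BJ)/def2-SVP in the gas phase, unless something else is named, and a barrier is counted from the minimum at the reactant end of the path. Bond orders are Wiberg bond orders in the IAO basis and charges are IAO charges.

B: Where do C1-O2 and C8-S7 stand at the first point we take?

A: For those two bonds, 3% into the stretch of the path in which the bonds change, the electronic energy at B3LYP-D3(BJ)/def2-SVP in the gas phase stands at 3.5 kcal/mol above the minimum at the reactant end of the path; C1-O2 is 2.65 Å long (bond order 0.06), C8-S7 is 1.98 Å long (0.72).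

B: Where does the transition state lie?

A: The transition state comes at 55% of the stretch of the path in which the bonds change. Judged by how far the bond changes have come at the transition state, 49% on average (under 40% early, over 60% late), the transition state is central; the per cent of the stretch says where it lies on the way, which is another measure.

B: How high is it?

A: The calculation finds a barrier in electronic energy above the minimum at the reactant end of the path at B3LYP-D3(BJ)/def2-SVP in the gas phase that comes to 14.4 kcal/mol. Beside it stands a barrier in electronic energy above the minimum at the reactant end of the path at ωB97M-V/def2-TZVP//B3LYP-D3(BJ)/def2-SVP in the gas phase that comes to 28.5 kcal/mol.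

B: Do C1-O2 and C8-S7 change together or one after the other?

A: Along the path C1-O2 lags behind C8-S7. C8-S7 reaches half of its change at 46% of the stretch of the path in which the bonds change, and C1-O2 reaches half of its change at 64% of that stretch. The path has a single stage.

B: And the last point we take along C1-O2 and C8-S7?

A: For those bonds, 100% into the stretch of the path in which the bonds change, the electronic energy at B3LYP-D3(BJ)/def2-SVP in the gas phase stands at 0.0 kcal/mol above the minimum at the reactant end of the path; C1-O2 is 1.47 Å long (bond order 0.90), C8-S7 is 2.90 Å long (0.04). The point at 100% of that stretch is not the path's end: its energy stands 9.0 kcal/mol above the minimum at the product end of the path. The step has a reaction energy in electronic energy between the minima at the two ends of the path at B3LYP-D3(BJ)/def2-SVP in the gas phase that comes to -9.0 kcal/mol. Oxidised sulfur needs a larger basis than def2-SVP. On the same geometries the more reliable ωB97M-V/def2-TZVP gives this step a reaction energy of +1.5 kcal/mol. By experiment, the equilibrium between an allylic sulfoxide and its sulfenate usually lies on the side of the sulfoxide.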